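`C[C:6]1=[CH:3]C[CH:1]=[CH:2]1.O=C[C:5](Br)=[CH2:7]`

Two bonds have to be made, C3-C7 and C1-C5, and no bond of either molecule has to be broken outright. C3 and C1 are the outer carbons of the diene unit in `C[C:6]1=[CH:3]C[CH:1]=[CH:2]1`, a ring of five carbons whose methyl group stands on C6. C7 is the methylene end of the alkene in `O=C[C:5](Br)=[CH2:7]`, and C5 is the carbon that bears both the bromine and the aldehyde group. As drawn, C3-C6 drops to a single bond, C2-C1 drops to a single bond and C7-C5 drops to a single bond, while C6-C2 rises to a double bond. The product is the bicyclic aldehyde `C[C:6]1=[CH:2][C@@H:1]2C[C@H:3]1[CH2:7][C@:5]2(Br)C=O`. At the saddle point the reacting atoms C1, C2, C6, C3, C7 and C5 form a ring of six atoms, and the arrangement is endo, with the bromoacrolein s-cis.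

The saddle point and the minima on both sides were optimised at B3LYP-D3(BJ)/def2-SVP; every other level enters as a single point on those structures. For the energies, the level is B3LYP-D3(BJ)/def2-SVP in the gas phase and the energies are given in electronic energy, unless something else is named; a barrier is counted from the separated molecules. How high is the barrier of this step, and how much does the answer depend on the level at which it is evaluated? What does each of the other two levels do to the number?

The shifts come before the barriers themselves. For the level that differs from the geometry's own in name only by the missing dispersion term, going from B3LYP-D3(BJ)/def2-SVP to B3LYP/def2-SVP//B3LYP-D3(BJ)/def2-SVP, in electronic energy in the gas phase, raises the barrier, counted from the separated molecules, by 10.8 kcal/mol. For the remaining level, going from B3LYP-D3(BJ)/def2-SVP to ωB97M-V/def2-TZVP//B3LYP-D3(BJ)/def2-SVP, in electronic energy in the gas phase, raises the barrier, counted from the separated molecules, by 7.3 kcal/mol.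

Now the barriers, in the same order of levels. At the geometry's own level the step has a 1.5 kcal/mol barrier in electronic energy above the separated molecules at B3LYP-D3(BJ)/def2-SVP in the gas phase. The single points on the same structures yield a 12.2 kcal/mol barrier in electronic energy above the separated molecules at B3LYP/def2-SVP//B3LYP-D3(BJ)/def2-SVP in the gas phase. The third evaluation gives an 8.7 kcal/mol barrier in electronic energy above the separated molecules at ωB97M-V/def2-TZVP//B3LYP-D3(BJ)/def2-SVP in the gas phase.

What is released once both new bonds are closed? The computed answer at the geometry's own level is a reaction energy in electronic energy between the separate, relaxed molecules of the two sides at B3LYP-D3(BJ)/def2-SVP in the gas phase that comes to -31.3 kcal/mol. Next stands a reaction energy in electronic energy between the separate, relaxed molecules of the two sides at B3LYP/def2-SVP//B3LYP-D3(BJ)/def2-SVP in the gas phase that comes to -21.2 kcal/mol. The list closes with a reaction energy in electronic energy between the separate, relaxed molecules of the two sides at ωB97M-V/def2-TZVP//B3LYP-D3(BJ)/def2-SVP in the gas phase that comes to -33.4 kcal/mol.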